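When `COc1ccc([C:1]#[N+:7][O-:6])cc1` meets `C[C:4]#[C:8]Br`, which bonds form on each of the two possible paths, how high is each barrier, and what sets the two transition states apart?

Both paths start from these same two molecules and use the same labels. C1, N7 and O6 make up a chain attached to the methoxyphenyl ring through C1. In the alkyne, C4 carries the methyl group and C8 carries the bromine. What differs is the way round in which the alkyne meets the chain.

On the bromo-bearing carbon at oxygen path, drawn as `COc1ccc([C:1]#[N+:7][O-:6])cc1.C[C:4]#[C:8]Br>>COc1ccc(-[c:1]2[n:7][o:6][c:8](Br)[c:4]2C)cc1`, C1-C4 forms and O6-C8 forms. The bromine then stands on the ring carbon joined to oxygen, and the methyl group stands on the ring carbon joined to C1. On the bromo-bearing carbon at carbon path, drawn as `COc1ccc([C:1]#[N+:7][O-:6])cc1.C[C:4]#[C:8]Br>>COc1ccc(-[c:1]2[n:7][o:6][c:4](C)[c:8]2Br)cc1`, C1-C8 forms and O6-C4 forms. Here the methyl group stands on the ring carbon joined to oxygen, and the bromine stands on the ring carbon joined to C1.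

Each path closes a ring of five atoms: C1, N7, O6, C4 and C8. C1-N7 and C4-C8 are drawn as triple bonds in the reactants and as ring bonds in the products.

How long are the new bonds at each transition state, and how far have they come? The bond orders are of Wiberg's kind, in the IAO basis, at B3LYP-D3(BJ)/def2-SVP. The optimised structure on the way to `COc1ccc(-[c:1]2[n:7][o:6][c:8](Br)[c:4]2C)cc1` has lengths of 2.28 Å for C1-C4 and 2.28 Å for O6-C8 at the transition state of the bromo-bearing carbon at oxygen path. There, C1-C4 has covered 20% of the way to its product bond order, and O6-C8 has covered 18% of the way to its product bond order.

The saddle point on the way to `COc1ccc(-[c:1]2[n:7][o:6][c:4](C)[c:8]2Br)cc1` shows lengths of 2.28 Å for C1-C8 and 2.30 Å for O6-C4 at the transition state of the bromo-bearing carbon at carbon path. In this structure, C1-C8 has covered 20% of the way to its product bond order, and O6-C4 has covered 17% of the way to its product bond order.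

Now the barriers. Energies are given in electronic energy at ωB97M-V/def2-TZVP//B3LYP-D3(BJ)/def2-SVP in the gas phase and a barrier is counted from the separated molecules, unless something else is named. Set side by side in the calculation, from the bromo-bearing carbon at carbon path to the bromo-bearing carbon at oxygen path the barrier in electronic energy above the separated molecules at ωB97M-V/def2-TZVP//B3LYP-D3(BJ)/def2-SVP in the gas phase goes up by 2.2 kcal/mol, from 15.2 kcal/mol to 17.4 kcal/mol. As for the verdict, the bromo-bearing carbon at carbon path is favoured over the bromo-bearing carbon at oxygen path, of the paths computed.

What sets the two transition states apart? Does one new bond run ahead of its partner on either path? C1-C4 and O6-C8 are about equally far along at the transition state of the bromo-bearing carbon at oxygen path, and at the transition state of the bromo-bearing carbon at carbon path, C1-C8 and O6-C4 are about equally far along.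

Where on the way from reactants to products do the two saddle points stand? The transition state is early in both paths.

Turning to the two ring products, the reaction energy in electronic energy between the separate, relaxed molecules of the two sides at ωB97M-V/def2-TZVP//B3LYP-D3(BJ)/def2-SVP in the gas phase on the bromo-bearing carbon at oxygen path, -84.4 kcal/mol, is higher than that on the bromo-bearing carbon at carbon path, -86.9 kcal/mol.

How far does the gap between the barriers hang on the method? Here, the barrier in electronic energy above the separated molecules at B3LYP-D3(BJ)/def2-SVP in the gas phase on the bromo-bearing carbon at oxygen path, 14.0 kcal/mol, is higher than that on the bromo-bearing carbon at carbon path, 11.5 kcal/mol.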